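The forecaster thought of a carbon group sliding along a double bond. I start from the same drawing. The reactant is `C=C/[CH:5]=[C:8](/[C:6](=C)O)[NH2:7]`. C8 carries the amino nitrogen N7 and the hydroxyvinyl carbon C6. C5 is its partner in the double bond and carries a vinyl group. The product is `C=C[CH:5]([C:6](=C)O)[C-:8]=[NH2+:7]`. I read off what must happen. C6-C5 forms. C6-C8 breaks. C8 ends with a formal negative charge and N7 with a formal positive one. Three of the labelled atoms, C5, C6 and C8, make the ring at the saddle point, and N7 stays outside it.

Now the forecaster's line of thought. The forecaster reasoned that a conjugated triene would give up its conjugation for a divalent carbon. It reasoned that only the nitrogen lone pair would compensate. The step should therefore cost energy, and the forecaster inferred that the transition state would lie on the product side. The forecaster argued that no six-electron loop would help the shift, so the barrier should exceed that of ordinary sigmatropic shifts. For the geometry, the forecaster pictured C6 bridging C5 and C8. It expected C6 to sit somewhat closer to its destination, and it expected both contacts to be stretched beyond normal single bonds.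

I take the geometry first. Where does C6 sit? The optimised saddle point has C6-C5 measuring 1.64 Å at the transition state. The forecast of 1.95 Å for C6-C5 is 0.31 Å longer than the calculated value. I commit to that and move to the other contact. In the reactant I find C6-C8 measuring 1.48 Å at the reactant end of the path. The same bond appears with C6-C8 measuring 1.68 Å at the transition state. On this second distance, the forecast of 2.05 Å for C6-C8 is 0.37 Å longer than the calculated value.

Next question: how far has each bond come? I need a convention for that: the charges are IAO charges and the bond orders are of Wiberg's kind, in the IAO basis, at B3LYP-D3(BJ)/def2-SVP. With it, C6-C5 stands at 74% of its change in bond order at the transition state, and C6-C8 stands at 42% of its change in bond order. The mean is what I want next: on average the two forming and breaking bonds stand at 58% of their change in bond order. As for where the saddle point lies on the path, the blind forecast that the transition state would be late does not hold: the saddle point is central.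

The neighbours of the ring get one look. The calculation finds a bond order of 1.37 for C8-N7 at the transition state and a bond order of 1.14 for C8-C5.

Only the energies remain. One convention before them: what follows is electronic energy at ωB97M-V/def2-TZVP on geometries from B3LYP-D3(BJ)/def2-SVP in the gas phase wherever nothing else is named, with each barrier counted from the minimum at the reactant end of the path. Between the two ends I get a reaction energy of 41.0 kcal/mol in electronic energy between the minima at the two ends of the path at ωB97M-V/def2-TZVP//B3LYP-D3(BJ)/def2-SVP in the gas phase. How high is the climb? The path passes over a barrier in electronic energy above the minimum at the reactant end of the path at ωB97M-V/def2-TZVP//B3LYP-D3(BJ)/def2-SVP in the gas phase that comes to 71.2 kcal/mol. The blind forecast of 52.0 kcal/mol for the barrier in electronic energy above the minimum at the reactant end of the path at ωB97M-V/def2-TZVP//B3LYP-D3(BJ)/def2-SVP in the gas phase lies 19.2 kcal/mol under the calculated value.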